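One molecule has a selenium carrying a methyl group and a methoxymethyl group, whose ether oxygen stands one carbon away from that selenium; the other has a peroxy acid group on a benzene ring with a chlorine para to it: `COC[Se:8]C.Clc1ccc([C:4](=[O:2])[O:1][OH:3])cc1>>COC[Se@@:8](C)=[O:3].Clc1ccc([C:4]([OH:2])=[O:1])cc1`. The step drawn here, read from left to right, is an oxidation of a selenide to the selenoxide by a peracid. On the left, the selenide `COC[Se:8]C` has Se8 with two bonds, both to carbon, and no oxygen attached. In the peracid `[O:2]=[C:4]([O:1][OH:3])c1ccc(Cl)cc1`, the carbonyl carbon C4 holds O2 by a double bond and O1 by a single bond, O1 is joined to O3, and O3 carries H3. On the right stand two molecules. The selenoxide `COC[Se@@:8](C)=[O:3]` has O3 on Se8, drawn as a double bond, and its selenium is drawn with a defined configuration, which the selenide on the left does not have. The other product, `[O:1]=[C:4]([OH:2])c1ccc(Cl)cc1`, is a carboxylic acid, with the former H3 on O2. Two bonds are new: Se8-O3 forms, and H3-O2 forms. Two bonds are gone: O3-O1 breaks, and O3-H3 breaks. O3 keeps neither of its old partners, and Se8 is its one neighbour on the product side. At C4 the two oxygens trade places in the drawing: C4-O2 drops to a single bond, and O1-C4 rises to a double bond, with O1 as the carbonyl oxygen of the acid. A reaction energy here is the product side's energy less the reactant side's, taken between the separate, relaxed molecules of the two sides; everything here is at B3LYP-D3(BJ)/def2-SVP in the gas phase, the geometries and harmonic frequencies too; the class is one in which two molecules become two others. For this step the calculation gives a reaction energy of -23.8 kcal/mol in electronic energy and of -24.0 kcal/mol with zero-point energy: its correction is -0.2 kcal/mol. The correction is a change in zero-point energy, the energy that every vibration keeps even at absolute zero: the product side's less the reactant side's. Over all 2,071 computed steps in which two molecules become two others, whatever their class, none larger than 23 non-hydrogen atoms, +1.2 kcal/mol is the median correction, and from -0.2 kcal/mol to +1.8 kcal/mol lie four in five; so a step of no known class is estimated by its electronic reaction energy plus 1.2 kcal/mol, with 1.4 kcal/mol as the margin. A step run backwards has the opposite correction, though, so that estimate holds only for steps like those counted. Counting this class alone, 36 steps give a median correction of -0.3 kcal/mol, four in five between -0.5 kcal/mol and -0.1 kcal/mol; this step lies inside that range. The finer rule puts the reaction energy with zero-point energy of a further step of the class at its electronic reaction energy less 0.3 kcal/mol, margin 0.2 kcal/mol (how far that range reaches from its median); neither margin says how accurate a reaction energy is at this level: each measures the spread of the correction. Worked on this step, the rule by the count of molecules gives -22.6 kcal/mol; computed: -24.0 kcal/mol; 1.4 kcal/mol apart, inside the count's margin of 1.4 kcal/mol. The class's rule, worked likewise: -23.8 kcal/mol less 0.3 kcal/mol gives -24.1 kcal/mol, 0.1 kcal/mol from the computed -24.0 kcal/mol, inside the class's margin of 0.2 kcal/mol; of the two the class's rule lands nearer.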